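What can be trusted before any calculation is what the structures show. The starting molecule is `CS[C:9](=[S:7])[O:8][C@H:6](C(C)(C)C)[CH2:2][N+](=O)[O-]`. C6 bears a tert-butyl group, the oxygen O8 and one hydrogen. C2 bears the nitro group and two hydrogens, and H2 is one of them. O8 is bonded to C9, which also holds the thiocarbonyl sulfur S7 and a methylthio group.

What has to change? H2-S7 forms, H2-C2 breaks and C6-O8 breaks. C2-C6 rises to a double bond, O8-C9 rises to a double bond and C9-S7 drops to a single bond. H2, C2, C6, O8, C9 and S7 make up the ring of six atoms at the transition state. One product, `CSC(=O)S`, is common to both paths.

Where, then, do the paths part? The bonds that change are the same on both, and the fork lies in the geometry of the new double bond. The E-alkene path ends at `CC(C)(C)/[CH:6]=[CH:2]/[N+](=O)[O-]`, with the tert-butyl group on C6 and the nitro group on C2 on opposite sides of C2-C6. The Z-alkene path ends at `CC(C)(C)/C=C\[N+](=O)[O-]`, with the two groups on the same side.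

What would one expect from these structures alone? The forecaster reasoned that a cyclic transition state would force the groups on C6 and C2 into a nearly eclipsed arrangement. It expected the tert-butyl group and the nitro group to face small hydrogens on the E-alkene path. It expected the two groups to be pressed toward each other on the Z-alkene path. The forecaster thought that the nitro group would twist out of conjugation or push against the tert-butyl group, and that either way the barrier would rise. The forecaster expected that the E-alkene path would have the lower barrier, and it guessed a size for the gap.

The terms of the comparison need stating: the level is ωB97M-V/def2-TZVP//B3LYP-D3(BJ)/def2-SVP in the gas phase and the energies are given in electronic energy, unless something else is named; a barrier is counted from the reactant at its lowest located minimum. On the order of the two barriers, the blind forecast that the E-alkene path would have the lower barrier holds: the barrier in electronic energy above the reactant at its lowest located minimum at ωB97M-V/def2-TZVP//B3LYP-D3(BJ)/def2-SVP in the gas phase on the E-alkene path, 38.8 kcal/mol, is lower than that on the Z-alkene path, 47.3 kcal/mol. The blind forecast of 4.0 kcal/mol for the gap by which the E-alkene path would lie below the other, both barriers taken in electronic energy above the reactant at its lowest located minimum at ωB97M-V/def2-TZVP//B3LYP-D3(BJ)/def2-SVP in the gas phase, came out 4.5 kcal/mol too small.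

Which path does the calculation favour, and by what margin? The E-alkene path is favoured over the Z-alkene path, of the paths computed, and the barrier in electronic energy above the reactant at its lowest located minimum at ωB97M-V/def2-TZVP//B3LYP-D3(BJ)/def2-SVP in the gas phase of the Z-alkene path lies 8.5 kcal/mol above that of the E-alkene path.

What do the two transition states look like, bond by bond? That question needs a yardstick: by bond order is meant the Wiberg bond order in the IAO basis, by charge the IAO charge, at B3LYP-D3(BJ)/def2-SVP. Where along the path does each saddle point stand? The transition state is central in both paths. And the hydrogen in transit, is it still nearer C2 or already nearer S7? H2-C2 and H2-S7 are about equally far along at the E-alkene transition state; at the Z-alkene transition state, H2-C2 and H2-S7 are about equally far along.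

Could the two saddle points still differ in how far the bonds have come, or in where the charge sits? The two paths are about the same in the mean share of their change in bond order that the three forming and breaking bonds have made, the charge on H2, the charge on C2, the charge on C6, the charge on O8, the charge on S7 and the synchronicity, all at the transition state.

What of the far end of each path? The two product sides differ only in the alkene. The reaction energy in electronic energy between the separate, relaxed molecules of the two sides at ωB97M-V/def2-TZVP//B3LYP-D3(BJ)/def2-SVP in the gas phase on the E-alkene path, 12.0 kcal/mol, is lower than that on the Z-alkene path, 18.6 kcal/mol.

A sceptic asks one thing more: how do the barriers look with the method used for the geometries? The barrier in electronic energy above the reactant at its lowest located minimum at B3LYP-D3(BJ)/def2-SVP in the gas phase on the Z-alkene path, 40.5 kcal/mol, is higher than that on the E-alkene path, 33.0 kcal/mol.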